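Exam question: how does the reaction `C1CC1[NH2+:3][BH3-:4].CC(C)(F)[CH:1]=[O:8]>>C1CC1[NH:3][BH2:4].CC(C)(F)[CH2:1][OH:8]` run from its reactant end to its product end, and how high is the climb on the way?

At the reactant end there are two molecules, `C1CC1[NH2+:3][BH3-:4]` and `CC(C)(F)[CH:1]=[O:8]`. In the first, N3 carries a ring of three carbons, the hydrogen H3, a second hydrogen and the boron B4; B4 carries H4 and two other hydrogens. The drawing puts a formal plus charge on N3 and a formal minus charge on B4. In the second, C1 carries one hydrogen and is double-bonded to O8, and its remaining neighbour is a carbon with a fluorine and two methyl groups. As drawn, from left to right, this step is a transfer of two hydrogens from an amine borane to a carbonyl group.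

At the product end stand `[BH2:4][NH:3]C1CC1` and `CC(C)(F)[CH2:1][OH:8]`. Reading the two sides against each other, H3 has moved from N3 to O8 and H4 from B4 to C1. Two bonds form, H3-O8 and H4-C1, and two break, H3-N3 and B4-H4. C1-O8 drops to a single bond. B4 and N3 are joined on both sides of the drawing, and the formal charges on them are gone on the product side. C1 ends up with two hydrogens, O8 with one, and the boron with two.

What is open is the course of these four bonds along the path, and the energy it costs. For the energies, the level is B3LYP-D3(BJ)/def2-SVP in the gas phase, the energies are given in electronic energy and a barrier is counted from the complex of the two partners, unless something else is named. For the bonds, bond orders are Wiberg bond orders in the IAO basis.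

Where does the transition state lie? The transition state lies at 43% of the stretch of the path in which the bonds change. The atoms to look at there are H3 and H4, each between its old partner and its new one. 43% of the way along the stretch of the path in which the bonds change, the electronic energy at B3LYP-D3(BJ)/def2-SVP in the gas phase lies 6.0 kcal/mol above the complex of the two partners; H3-O8 measures 1.44 Å (bond order 0.23), H4-C1 measures 1.41 Å (0.40), H3-N3 measures 1.11 Å (0.65), B4-H4 measures 1.36 Å (0.54). The calculation gives a barrier that comes to 6.0 kcal/mol in electronic energy above the complex of the two partners at B3LYP-D3(BJ)/def2-SVP in the gas phase. Next to it stands a barrier that comes to 10.6 kcal/mol in electronic energy above the complex of the two partners at ωB97M-V/def2-TZVP//B3LYP-D3(BJ)/def2-SVP in the gas phase.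

How far have the bond changes come at this point? Judged by how far the bond changes have come at the transition state, 33% on average (under 40% early, over 60% late), the transition state is early; the per cent of the stretch says where it lies on the way, which is another measure. Do H3-O8 and H3-N3 change together, or one after the other? Along the path H3-O8 and H3-N3 change together. And how do B4-H4 and H4-C1 stand against each other at the transition state? B4-H4 and H4-C1 are about equally far along at the transition state. The path runs in one stage.

Then H3 and H4 are the atoms to look at once more, on the product side of the saddle point. 96% of the way along the stretch of the path in which the bonds change, the electronic energy at B3LYP-D3(BJ)/def2-SVP in the gas phase lies 14.4 kcal/mol below the complex of the two partners; H3-O8 measures 0.98 Å (bond order 0.79), H4-C1 measures 1.11 Å (0.88), H3-N3 measures 1.88 Å (0.08), B4-H4 measures 1.94 Å (0.06). At 96% of that stretch the path is not yet at its end: the energy there lies 5.3 kcal/mol above the minimum at the product end of the path. The calculation gives a reaction energy of -19.7 kcal/mol in electronic energy between the minima at the two ends of the path at B3LYP-D3(BJ)/def2-SVP in the gas phase.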